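Question: for the ring-forming step `CC[C:3]([CH:4]=[CH2:6])=[CH2:5].O=C/[CH:7]=[CH:8]/Cl>>CC[C:3]1=[CH:4][CH2:6][C@@H:7](C=O)[C@H:8](Cl)[CH2:5]1`, how does the computed barrier depend on the level at which the energy is evaluated?

Answer. Start with the groups on and beside the reacting atoms. In `CC[C:3]([CH:4]=[CH2:6])=[CH2:5]` the four carbons C6, C4, C3 and C5 make up a chain with two double bonds, C6-C4 and C3-C5, joined through C4-C3. C3 bears an ethyl group; C4 bears a hydrogen; C6 and C5 are methylene ends. In `O=C/[CH:7]=[CH:8]/Cl` the double bond C7-C8 carries the aldehyde group on C7 and the chlorine atom on C8, on opposite sides of the double bond.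

The product `CC[C:3]1=[CH:4][CH2:6][C@@H:7](C=O)[C@H:8](Cl)[CH2:5]1` tells which bonds have to change. C6-C7 forms and C5-C8 forms, two new bonds. C6-C4 drops to a single bond, C3-C5 drops to a single bond, and C7-C8 drops to a single bond. C4-C3 rises to a double bond. The product is a ring of six carbons with the ethyl group on the remaining double bond, and with the aldehyde group and the chlorine on neighbouring ring carbons.

At the saddle point the reacting atoms form a ring of six atoms, the arrangement is endo, and the four-carbon chain is s-cis. The saddle point and the minima on both sides were optimised at B3LYP-D3(BJ)/def2-SVP; every other level enters as a single point on those structures.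

What is open? What does the dispersion term do to the barrier? What does a change to each of the two other levels do to it? How high is the barrier at each level?

A convention is needed for the energies: the level is B3LYP-D3(BJ)/def2-SVP in the gas phase and the energies are given in electronic energy, unless something else is named; a barrier is counted from the separated molecules.

The dispersion term comes first: at B3LYP-D3(BJ)/def2-SVP, in electronic energy, the D3(BJ) dispersion term lowers the barrier, counted from the separated molecules, by 11.1 kcal/mol.

Next the change to the level with the other functional and a double-zeta basis set: going from B3LYP-D3(BJ)/def2-SVP to M06-2X/6-31G(d)//B3LYP-D3(BJ)/def2-SVP, in electronic energy in the gas phase, raises the barrier, counted from the separated molecules, by 3.4 kcal/mol.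

Then the triple-zeta level: going from B3LYP-D3(BJ)/def2-SVP to M06-2X/def2-TZVP//B3LYP-D3(BJ)/def2-SVP, in electronic energy in the gas phase, raises the barrier, counted from the separated molecules, by 7.8 kcal/mol.

With the shifts told, the barriers themselves can be set side by side: keeping the structures of the saddle point and of the minima on both sides as B3LYP-D3(BJ)/def2-SVP gave them, the barrier in electronic energy above the separated molecules in the gas phase is 8.5 kcal/mol at B3LYP-D3(BJ)/def2-SVP, 19.6 kcal/mol at B3LYP/def2-SVP, 11.9 kcal/mol at M06-2X/6-31G(d) and 16.3 kcal/mol at M06-2X/def2-TZVP.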